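`COC(OC)/[N:3]=[CH:2]/[C:6](C(F)(F)F)=[N+:7]=[N-:1]`

The imine nitrogen N3 carries a dimethoxymethyl group: one carbon bearing two methoxy groups and a hydrogen. Across the carbon-nitrogen double bond stands C2, which holds a hydrogen and is joined to C6. C6 bears the trifluoromethyl group and belongs to the diazo unit, where N7 has the formal positive charge and N1, at the end of the chain, the formal negative charge. N1 carries no substituent.

With these labels the step is drawn as `COC(OC)/[N:3]=[CH:2]/[C:6](C(F)(F)F)=[N+:7]=[N-:1]>>COC(OC)[n:3]1[cH:2][c:6](C(F)(F)F)[n:7][n:1]1`. As drawn, from left to right, this step is a ring closure of an alpha-diazoimine to a 1,2,3-triazole.

The chain N3, C2, C6, N7, N1 has its two ends joined on the right-hand side, and N3-N1 forms as the new bond. The triazole is a five-membered ring with three nitrogens side by side. In it N3 keeps the dimethoxymethyl group, C6 keeps the trifluoromethyl group and C2 keeps its hydrogen, while N7 and N1 stand next to each other in the ring. The formal charges of the diazo unit are gone in the drawing of the triazole. On the left, C2-C6 is drawn as a single bond, N3-C2 as a double bond and N7-N1 as a double bond.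

For the path that links these two structures, unless something else is named, an energy here is an electronic energy at B3LYP-D3(BJ)/def2-SVP in the gas phase and a barrier is counted from the minimum at the reactant end of the path. Bond orders are Wiberg bond orders in the IAO basis. The path runs in one stage.

N3 and N1 are the atoms to watch along it. Where does the transition state lie? The transition state comes at 32% of the stretch of the path in which the bonds change. The bond to read is N3-N1: 32% of the way along the stretch of the path in which the bonds change, the electronic energy at B3LYP-D3(BJ)/def2-SVP in the gas phase lies 6.5 kcal/mol above the minimum at the reactant end of the path; N3-N1 measures 2.27 Å (bond order 0.31).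

How high is the barrier? The climb comes out as a 6.5 kcal/mol barrier at B3LYP-D3(BJ)/def2-SVP in the gas phase, in electronic energy, above the minimum at the reactant end of the path, beside an 8.6 kcal/mol barrier at ωB97M-V/def2-TZVP//B3LYP-D3(BJ)/def2-SVP in the gas phase, in electronic energy, above the minimum at the reactant end of the path.

How far has the bond change come at the transition state? Judged by how far the bond change has come at the transition state, 21% (under 40% early, over 60% late), the transition state is early; the per cent of the stretch says where it lies on the way, which is another measure.

Where on the way does N3-N1 reach the middle of its change? N3-N1 has made half of its change by 63% of the stretch of the path in which the bonds change.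

N3 and N1 are again the atoms to look at: 98% of the way along the stretch of the path in which the bonds change, the electronic energy at B3LYP-D3(BJ)/def2-SVP in the gas phase lies 12.9 kcal/mol below the minimum at the reactant end of the path; N3-N1 measures 1.42 Å (bond order 1.16). At 98% of that stretch the path is not yet at its end: the energy there lies 7.6 kcal/mol above the minimum at the product end of the path. The step has a reaction energy of -20.5 kcal/mol at B3LYP-D3(BJ)/def2-SVP in the gas phase, in electronic energy, between the minima at the two ends of the path.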